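Before any number is trusted, look at what is drawn. The diene `C=CC(=C)C#N`, with labels `N#C[C:6]([CH:3]=[CH2:9])=[CH2:8]`, carries a cyano group on C6, one of its two inner carbons; C3 is the other inner carbon, and C9 and C8 are the two methylene ends. The aldehyde `O=CC1CC1`, with labels `C1CC1[CH:5]=[O:4]`, has a cyclopropyl group on its carbonyl carbon C5, and O4 is the carbonyl oxygen. In the product `N#C[C:6]1=[CH:3][CH2:9][C@H:5](C2CC2)[O:4][CH2:8]1` the methylene end C9 is joined to C5 and the methylene end C8 to O4.

What has to change to get there? C9-C5 forms and C8-O4 forms. C9-C3 drops to a single bond, C6-C8 drops to a single bond and C5-O4 drops to a single bond, while C3-C6 rises to a double bond. The whole step is `N#C[C:6]([CH:3]=[CH2:9])=[CH2:8].C1CC1[CH:5]=[O:4]>>N#C[C:6]1=[CH:3][CH2:9][C@H:5](C2CC2)[O:4][CH2:8]1`. At the saddle point the reacting atoms form a ring of six atoms, and its shape is endo. The cyano group ends up on the new double bond, and the cyclopropyl group stays on C5, next to the ring oxygen.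

The saddle point and the minima on both sides were optimised at B3LYP-D3(BJ)/def2-SVP in the gas phase; every other level is a single point on those structures. A sceptic has two things to ask. How high is the barrier at the level of the geometries? And which number does each other level return for this same step?

An energy needs its convention stated, and it is this: unless something else is named, an energy here is an electronic energy at B3LYP-D3(BJ)/def2-SVP in the gas phase, and a barrier is counted from the separated molecules. For the climb to the saddle point the calculation finds a barrier of 21.9 kcal/mol in electronic energy above the separated molecules at B3LYP-D3(BJ)/def2-SVP in the gas phase. With the same basis set the next level yields a barrier of 29.5 kcal/mol in electronic energy above the separated molecules at B3LYP/def2-SVP//B3LYP-D3(BJ)/def2-SVP in the gas phase. The third level returns a barrier of 25.1 kcal/mol in electronic energy above the separated molecules at B3LYP-D3(BJ)/def2-TZVP//B3LYP-D3(BJ)/def2-SVP in the gas phase.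

What does the reaction release at each of the three? At the geometry's own level comes a reaction energy of -25.1 kcal/mol in electronic energy between the separate, relaxed molecules of the two sides at B3LYP-D3(BJ)/def2-SVP in the gas phase. Next stands a reaction energy of -19.8 kcal/mol in electronic energy between the separate, relaxed molecules of the two sides at B3LYP/def2-SVP//B3LYP-D3(BJ)/def2-SVP in the gas phase. Then comes a reaction energy of -18.9 kcal/mol in electronic energy between the separate, relaxed molecules of the two sides at B3LYP-D3(BJ)/def2-TZVP//B3LYP-D3(BJ)/def2-SVP in the gas phase.

How wide are the gaps in the barrier, counted against the geometry's own level? Going from B3LYP-D3(BJ)/def2-SVP to B3LYP/def2-SVP//B3LYP-D3(BJ)/def2-SVP, in electronic energy in the gas phase, raises the barrier, counted from the separated molecules, by 7.7 kcal/mol. Going from B3LYP-D3(BJ)/def2-SVP to B3LYP-D3(BJ)/def2-TZVP//B3LYP-D3(BJ)/def2-SVP, in electronic energy in the gas phase, raises the barrier, counted from the separated molecules, by 3.3 kcal/mol. Outside that comparison, ωB97M-V/def2-TZVP, which benchmarks usually find more accurate, gives this step a barrier of 26.9 kcal/mol and a reaction energy of -25.9 kcal/mol on the same geometries.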